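What do we mean by the barrier of this step, when one saddle point can be quoted as so many different numbers?

Look at the drawing first: `N#CC[N:7]=[N+:9]=[N-:8].C/[CH:2]=[CH:6]\C1CCC1>>C[C@@H:2]1[N:8]=[N:9][N:7](CC#N)[C@@H:6]1C1CCC1`. The azide carries a cyanomethyl group on N7, N8 is its free end, and N9 stands in the middle. A methyl group sits on C2 and a cyclobutyl ring on C6, cis across the double bond. N7-C6 forms, N8-C2 forms, and a ring of five atoms closes. C6-C2 drops to a single bond, and so does N7-N9.

The step drawn here, read from left to right, is a 1,3-dipolar cycloaddition of an azide to an alkene.

Before any number, let us see what a forecaster made of these structures. The forecaster reasoned that the cyano group should lower the barrier slightly. The forecaster judged that an unactivated alkene should react slowly. It expected the cis groups to make the approach costlier than for a terminal alkene. The forecaster reasoned that the new bonds should pay for the lost pi bonding, and it expected the cis groups in the ring to take back part of that gain.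

A height needs a convention, so we fix one now. The level is ωB97M-V/def2-TZVP//B3LYP-D3(BJ)/def2-SVP in the gas phase, the energies are given in electronic energy and a barrier is counted from the separated molecules, unless something else is named. Our starting point is a barrier of 16.4 kcal/mol at ωB97M-V/def2-TZVP//B3LYP-D3(BJ)/def2-SVP in the gas phase, in electronic energy, above the separated molecules. The blind forecast of 27.0 kcal/mol for the barrier in electronic energy above the separated molecules at ωB97M-V/def2-TZVP//B3LYP-D3(BJ)/def2-SVP in the gas phase lies 10.6 kcal/mol over the calculated value.

Every figure from here on describes the same saddle point, so keep that structure in mind while the bookkeeping changes. The next entry is a barrier of 17.5 kcal/mol at ωB97M-V/def2-TZVP//B3LYP-D3(BJ)/def2-SVP in the gas phase, in electronic energy with zero-point energy, above the separated molecules. Then comes a barrier of 17.0 kcal/mol at ωB97M-V/def2-TZVP//B3LYP-D3(BJ)/def2-SVP in the gas phase, in enthalpy, above the separated molecules.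

The free energy of activation is the free-energy difference between the saddle point and the starting molecules, the quantity that enters the rate of a step. The calculation has a barrier of 31.0 kcal/mol at ωB97M-V/def2-TZVP//B3LYP-D3(BJ)/def2-SVP in the gas phase, in free energy (harmonic, 1 atm), above the separated molecules. A separate treatment of the low modes brings a barrier of 31.4 kcal/mol at ωB97M-V/def2-TZVP//B3LYP-D3(BJ)/def2-SVP in the gas phase, in free energy (low modes after Grimme, 1 atm), above the separated molecules. The choice of standard state remains, and there we find a barrier of 29.2 kcal/mol at ωB97M-V/def2-TZVP//B3LYP-D3(BJ)/def2-SVP in the gas phase, in free energy (harmonic, 1 M), above the separated molecules. Beside it stands a barrier of 29.5 kcal/mol at ωB97M-V/def2-TZVP//B3LYP-D3(BJ)/def2-SVP in the gas phase, in free energy (low modes after Grimme, 1 M), above the separated molecules.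

Now leave the kind of energy alone and turn to the method. Keeping the structures of the saddle point and of the minima on both sides as B3LYP-D3(BJ)/def2-SVP gave them, the barrier in electronic energy above the separated molecules in the gas phase is 9.8 kcal/mol at B3LYP-D3(BJ)/def2-SVP, 13.8 kcal/mol at B3LYP-D3(BJ)/def2-TZVP, 14.7 kcal/mol at ωB97X-D/6-311+G(d,p), 18.0 kcal/mol at ωB97X-D/def2-TZVP and 16.4 kcal/mol at ωB97M-V/def2-TZVP. Each of those entries can also be read as a shift from the level that supplied the geometry. Set against B3LYP-D3(BJ)/def2-SVP, B3LYP-D3(BJ)/def2-TZVP//B3LYP-D3(BJ)/def2-SVP raises the barrier, counted from the separated molecules, by 4.0 kcal/mol; both barriers are in electronic energy in the gas phase. In the same way, set against B3LYP-D3(BJ)/def2-SVP, ωB97X-D/6-311+G(d,p)//B3LYP-D3(BJ)/def2-SVP raises the barrier, counted from the separated molecules, by 4.9 kcal/mol; both barriers are in electronic energy in the gas phase. The third comparison is this: set against B3LYP-D3(BJ)/def2-SVP, ωB97X-D/def2-TZVP//B3LYP-D3(BJ)/def2-SVP raises the barrier, counted from the separated molecules, by 8.2 kcal/mol; both barriers are in electronic energy in the gas phase.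

That leaves the place where the step leads. The path ends with a -29.4 kcal/mol reaction energy at ωB97M-V/def2-TZVP//B3LYP-D3(BJ)/def2-SVP in the gas phase, in electronic energy, between the minima at the two ends of the path. The calculation also has a -24.7 kcal/mol reaction energy at B3LYP-D3(BJ)/def2-SVP in the gas phase, in electronic energy, between the minima at the two ends of the path. The two sides show a -36.9 kcal/mol reaction energy at ωB97M-V/def2-TZVP//B3LYP-D3(BJ)/def2-SVP in the gas phase, in electronic energy, between the separate, relaxed molecules of the two sides. The blind forecast of -26.0 kcal/mol for the reaction energy in electronic energy between the separate, relaxed molecules of the two sides at ωB97M-V/def2-TZVP//B3LYP-D3(BJ)/def2-SVP in the gas phase lies 10.9 kcal/mol over the calculated value.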